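Which ring of atoms carries the changing bonds, and what has to be known about it? The step in question is `C[N:8]=[N+:4]=[N-:9].COC(=O)O[C:2]1=[CH:3]CCCC1>>COC(=O)O[C@@:2]12CCCC[C@@H:3]1[N:8](C)[N:4]=[N:9]2`. The step drawn here, read from left to right, is a 1,3-dipolar cycloaddition of an azide to an alkene. The drawn structures come next. N8 carries a methyl group, and C2 and C3 are the alkene carbons of a ring of six carbons, with a carbonate group on C2. N8-C3 forms and N9-C2 forms. C3-C2 drops to a single bond, and N8-N4 drops to a single bond. At the saddle point the reacting atoms N8, N4, N9, C2 and C3 form a ring of five atoms.

Where does that saddle point come from? It and the minima on both sides were optimised at B3LYP-D3(BJ)/def2-SVP, and every other level here is a single point on those structures. Three questions stand open. How high is the barrier at the level of the geometry? What is the energy of the reaction there? What becomes of each number at other levels? Unless the sentence names something else, read every energy as electronic energy at B3LYP-D3(BJ)/def2-SVP in the gas phase and every barrier as measured from the separated molecules.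

For the crossing, the calculation has a 14.9 kcal/mol barrier at B3LYP-D3(BJ)/def2-SVP in the gas phase, in electronic energy, above the separated molecules. For the reaction, it has a -30.7 kcal/mol reaction energy at B3LYP-D3(BJ)/def2-SVP in the gas phase, in electronic energy, between the separate, relaxed molecules of the two sides. What does the dispersion term contribute to that barrier? At B3LYP-D3(BJ)/def2-SVP, in electronic energy, the D3(BJ) dispersion term lowers the barrier, counted from the separated molecules, by 9.1 kcal/mol.

Now the dispersion term goes, and the basis set stays. Here stands a 24.0 kcal/mol barrier at B3LYP/def2-SVP//B3LYP-D3(BJ)/def2-SVP in the gas phase, in electronic energy, above the separated molecules. Beside it comes a -21.5 kcal/mol reaction energy at B3LYP/def2-SVP//B3LYP-D3(BJ)/def2-SVP in the gas phase, in electronic energy, between the separate, relaxed molecules of the two sides.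

What does a change of basis set bring? The next single point brings a 23.7 kcal/mol barrier at B3LYP/6-31G(d)//B3LYP-D3(BJ)/def2-SVP in the gas phase, in electronic energy, above the separated molecules. Its reaction side carries a -21.9 kcal/mol reaction energy at B3LYP/6-31G(d)//B3LYP-D3(BJ)/def2-SVP in the gas phase, in electronic energy, between the separate, relaxed molecules of the two sides. In electronic energy in the gas phase, the change from B3LYP-D3(BJ)/def2-SVP to B3LYP/6-31G(d)//B3LYP-D3(BJ)/def2-SVP raises the barrier, counted from the separated molecules, by 8.8 kcal/mol.

A different functional and a different basis set enter next, with a 24.1 kcal/mol barrier at M06-2X/def2-TZVP//B3LYP-D3(BJ)/def2-SVP in the gas phase, in electronic energy, above the separated molecules. The same single point yields a -29.5 kcal/mol reaction energy at M06-2X/def2-TZVP//B3LYP-D3(BJ)/def2-SVP in the gas phase, in electronic energy, between the separate, relaxed molecules of the two sides. In electronic energy in the gas phase, the change from B3LYP-D3(BJ)/def2-SVP to M06-2X/def2-TZVP//B3LYP-D3(BJ)/def2-SVP raises the barrier, counted from the separated molecules, by 9.2 kcal/mol.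

Two levels remain, one functional with two basis sets. The calculation arrives at a 19.6 kcal/mol barrier at ωB97X-D/def2-SVP//B3LYP-D3(BJ)/def2-SVP in the gas phase, in electronic energy, above the separated molecules. With it stands a -37.2 kcal/mol reaction energy at ωB97X-D/def2-SVP//B3LYP-D3(BJ)/def2-SVP in the gas phase, in electronic energy, between the separate, relaxed molecules of the two sides. In electronic energy in the gas phase, the change from B3LYP-D3(BJ)/def2-SVP to ωB97X-D/def2-SVP//B3LYP-D3(BJ)/def2-SVP raises the barrier, counted from the separated molecules, by 4.7 kcal/mol.

The last single point yields a 21.5 kcal/mol barrier at ωB97X-D/6-311+G(d,p)//B3LYP-D3(BJ)/def2-SVP in the gas phase, in electronic energy, above the separated molecules. Its reaction side carries a -33.7 kcal/mol reaction energy at ωB97X-D/6-311+G(d,p)//B3LYP-D3(BJ)/def2-SVP in the gas phase, in electronic energy, between the separate, relaxed molecules of the two sides. In electronic energy in the gas phase, the change from B3LYP-D3(BJ)/def2-SVP to ωB97X-D/6-311+G(d,p)//B3LYP-D3(BJ)/def2-SVP raises the barrier, counted from the separated molecules, by 6.6 kcal/mol.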